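The forecaster thought first of a methyl group changing partners inside one molecule. The starting structure `C[C-:1](C)/[NH+:4]=[N:7]\[CH2:9][CH3:2]` is drawn with a negative formal charge on C1, a carbon that carries two methyl groups, and a positive formal charge on its neighbour N4, which bears a hydrogen. N4 is drawn doubly bonded to N7, and N7 carries an ethyl group made of the methylene carbon C9 and the methyl carbon C2. In the end structure `C[C:1](C)([NH:4][N:7]=[CH2:9])[CH3:2]` no formal charges are left. C2-C9 breaks and C1-C2 forms, and C1 ends up with three methyl groups and N4 around it, while N4-N7 drops to a single bond and C9 is left as a terminal methylene drawn with a double bond to N7.

The forecaster pictured the methyl carbon passing across the two nitrogen atoms while loosely tied to both carbons. It reasoned that the loss of the separated charges and the new carbon-nitrogen double bond should release a good deal of energy. The forecaster argued that handing a methyl group from one carbon to another would still be costly, because the moving carbon would have to give up part of both its bonds at once. It thought that the high energy of the charge-separated starting point should take something off what a neutral alkyl shift would cost, and the barrier was guessed accordingly. For the geometry the forecaster reasoned that the energy release should pull the saddle point somewhat toward the starting side, so that the forming bond should be the longer of the two. Both bonds were expected to be clearly stretched. The forecaster judged that a group transfer of this kind would be balanced between its two partners, so the position of the transition state was guessed as central.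

Now to what the calculation gives, starting with the geometry. The bond that has to go starts with a C2-C9 distance of 1.54 Å at the reactant end of the path, and the bond that has to be made ends with a C1-C2 distance of 1.54 Å at the product end of the path. In the optimised saddle point the new contact shows a C1-C2 distance of 2.30 Å at the transition state. The forecast of 2.25 Å for C1-C2 is 0.05 Å shorter than the calculated value and counts as a hit. The old bond to the methylene carbon has reached a C2-C9 distance of 2.14 Å. For this second distance, the forecast of 2.05 Å for C2-C9 is 0.09 Å shorter than the calculated value and counts as a hit.

How far have the bonds come at that point? A word on the measures: the bond orders are of Wiberg's kind, in the IAO basis and the charges are IAO charges, at B3LYP-D3(BJ)/def2-SVP. The methyl carbon is tied to both partners, with C1-C2 with a bond order of 0.42 at the transition state and C2-C9 with a bond order of 0.48. The two bonds to nitrogen have moved as well, with C1-N4 with a bond order of 1.25 and C9-N7 with a bond order of 1.49. In terms of progress, C1-C2 stands at 41% of its change in bond order, and C2-C9 stands at 53% of its change in bond order. On average the two forming and breaking bonds stand at 47% of their change in bond order, and the calculation adds a synchronicity of 0.87 at the transition state. Along the path the bonds change in one stage. On where the saddle point lies, the blind forecast that the transition state would be central holds: the saddle point is central.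

The migrating carbon can also be followed by its charge: it goes from a charge of -0.39 e on C2 at the reactant end of the path to a charge of -0.48 e on C2 at the transition state.

What remains is the energy. As a convention, energies are given in electronic energy at ωB97M-V/def2-TZVP//B3LYP-D3(BJ)/def2-SVP in the gas phase, unless something else is named, and a barrier is counted from the minimum at the reactant end of the path. From one end of the path to the other the computed change is a -24.4 kcal/mol reaction energy in electronic energy between the minima at the two ends of the path at ωB97M-V/def2-TZVP//B3LYP-D3(BJ)/def2-SVP in the gas phase. The height of the saddle point was evaluated with three functionals. One of them yields a 46.8 kcal/mol barrier in electronic energy above the minimum at the reactant end of the path at B3LYP-D3(BJ)/def2-SVP in the gas phase. A second one yields a 47.8 kcal/mol barrier in electronic energy above the minimum at the reactant end of the path at M06-2X/def2-TZVP//B3LYP-D3(BJ)/def2-SVP in the gas phase. The third comes out with a 46.7 kcal/mol barrier in electronic energy above the minimum at the reactant end of the path at ωB97M-V/def2-TZVP//B3LYP-D3(BJ)/def2-SVP in the gas phase. The blind forecast of 28.0 kcal/mol for the barrier in electronic energy above the minimum at the reactant end of the path at ωB97M-V/def2-TZVP//B3LYP-D3(BJ)/def2-SVP in the gas phase lies 18.7 kcal/mol under the calculated value.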